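`C[CH2:6][C@H:4](C#N)[O:3][C:7](C)=[O:1]>>C/[CH:6]=[CH:4]\C#N.C[C:7](=[O:3])[OH:1]`

`C[C:7](=[O:1])[O:3][C@@H:4](C#N)[CH2:6]C(F)(F)F>>C[C:7]([OH:1])=[O:3].N#C/[CH:4]=[CH:6]\C(F)(F)F`

As drawn, from left to right, either reaction is an ester pyrolysis (syn elimination of an acid from a carboxylic or carbonic ester).

The methyl member carries a methyl group on C6, and the trifluoromethyl member carries a trifluoromethyl group on the same atom; that is the single change between the two structures. Each reactant is an acetate ester: O3 links the carbonyl carbon C7, which bears a methyl group of its own and the carbonyl oxygen O1, to C4, and C4 also carries a cyano group and one hydrogen. C4 is bonded to C6, which holds H6 and a second hydrogen besides the changed group. In both reactions H6-O1 forms, H6-C6 breaks and C4-O3 breaks, in the same step. C6-C4 rises to a double bond, O3-C7 rises to a double bond, and C7-O1 drops to a single bond. The reacting atoms form a ring of six atoms at the transition state. The changed group stands directly on a reacting atom: C6 loses H6 and becomes one end of the new double bond. The products are acetic acid, which holds the former H6 on O1, and an alkene with the cyano group on C4 and, on C6, the methyl group of the methyl member or the trifluoromethyl group of the trifluoromethyl member.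

No lower barrier is named where the two lie within 1.0 kcal/mol; the barriers are given in electronic energy, in the gas phase; the geometries come from B3LYP-D3(BJ)/def2-SVP for both levels; both members' barriers are counted from the reactant at its lowest located minimum. The methyl member's barrier stands at 48.2 kcal/mol and the trifluoromethyl member's at 47.1 kcal/mol at B3LYP/def2-SVP; the gap is 1.1 kcal/mol, and the lower barrier is the trifluoromethyl member's. At B3LYP-D3(BJ)/def2-SVP, the methyl member has a barrier of 47.5 kcal/mol and the trifluoromethyl member one of 46.6 kcal/mol; at 0.9 kcal/mol apart the two are too close to call. With the change of level the methyl member's barrier moves by -0.7 kcal/mol and the trifluoromethyl member's by -0.5 kcal/mol; the trifluoromethyl member's barrier less the methyl member's makes a gap of -1.1 kcal/mol before the change and of -0.9 kcal/mol after, a move of 0.2 kcal/mol. Among 204 counted pairs that 220 reactions of the class form, barriers move by 0.4 kcal/mol in the median, gaps by 0.3 kcal/mol, each taken without its sign; in eight of ten pairs the gap moves by 0.9 kcal/mol at most; of the 150 pairs whose gap is called at B3LYP/def2-SVP, the order at B3LYP-D3(BJ)/def2-SVP is the same in 139, the reverse in none and too close to call in 11; this pair is among those counted. Where a further pair of the class comes in, what the gap is at B3LYP/def2-SVP serves as the estimate at B3LYP-D3(BJ)/def2-SVP, and eight of ten stay within 0.9 kcal/mol of that; against a gap's 0.3 kcal/mol, a barrier's own median move is 0.4 kcal/mol: more, but not twice as much; how true either level is lies outside these numbers. Here the gap moves by 0.2 kcal/mol, which is within the allowance of 0.9 kcal/mol; the pair's order, called at B3LYP/def2-SVP, comes too close to call at B3LYP-D3(BJ)/def2-SVP.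

How often such an estimate holds was counted on some computed cases of the class; for further cases it may hold less often.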